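In `c1ccc([N-:7][N+:9]#[CH:3])cc1.C1C[C:4](=[O:8])C1>>c1ccc([N:7]2[N:9]=[CH:3][O:8][C:4]23CCC3)cc1`, C3-O8 and N7-C4 have to be made and C3-N9 and O8-C4 have to give up bond order: what is this step, what barrier does the calculation give for it, and what can be said of a next step of its kind?

As drawn, from left to right, this step is a 1,3-dipolar cycloaddition of a nitrile imine to a carbonyl group.

The nitrile imine `[CH:3]#[N+:9][N-:7]c1ccccc1` is an open chain of three heavy atoms, N7, N9 and C3, with a phenyl ring on N7. N7 bears the formal negative charge. N9 stands in the middle of the chain and bears the formal positive charge. C3 is the other end of the chain and carries one hydrogen and no other substituent.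

The carbonyl partner `[O:8]=[C:4]1CCC1` is cyclobutanone, a four-membered carbon ring with C4 as its carbonyl carbon. C4 bears O8 through a double bond, and its other two bonds go to ring methylene groups. O8 is bonded to C4 alone.

C3, the end of the chain with the hydrogen, takes O8 in the new bond C3-O8. N7, the end with the phenyl ring, takes C4 in the new bond N7-C4. The triple bond C3-N9 drops to a double bond, and O8-C4 drops to a single bond. N9-N7 is drawn as a single bond on both sides. None of the drawn bonds breaks.

The product `[CH:3]1=[N:9][N:7](c2ccccc2)[C:4]2(CCC2)[O:8]1` holds a new five-membered ring of N7, N9, C3, O8 and C4 and carries no formal charges. C4 is now a spiro carbon, shared by that ring and the cyclobutane ring. C3 bears its hydrogen, O8 and a double bond to N9.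

Geometries from B3LYP-D3(BJ)/def2-SVP; on them electronic energies in the gas phase, barriers from the separated molecules. From M06-2X/def2-TZVP to ωB97M-V/def2-TZVP this step's barrier goes from 10.6 kcal/mol to 8.3 kcal/mol: by -2.3 kcal/mol. Among the 39 steps of its class computed alike the median move is -2.0 kcal/mol; between -3.3 kcal/mol and -1.5 kcal/mol lie eight of ten: this step lies inside that span. For a next step of this class computed alike: add the class's median to the barrier at M06-2X/def2-TZVP and allow for 1.3 kcal/mol: in eight of ten or more of these steps the sum lay that near the barrier at ωB97M-V/def2-TZVP. On this step itself 10.6 kcal/mol with the median added gives 8.6 kcal/mol, 0.3 kcal/mol from the 8.3 kcal/mol at ωB97M-V/def2-TZVP: within that allowance; with nothing added the two barriers lie 2.3 kcal/mol apart; this step is itself among the 39 steps counted.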